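How high is the barrier of this step, when one and the same saddle point can be quoted as several different numbers?

Let us begin with what sits on the reacting atoms in the drawing: `CC(C)/[CH:5]=[S+:2]/[O-:9].CS(=O)(=O)[C:1](C)=[CH2:7]>>CC(C)[C@H:5]1[S:2][O:9][C@:1](C)(S(C)(=O)=O)[CH2:7]1`. C5 carries an isopropyl group and one hydrogen, and it is double-bonded to S2. S2 bears a formal positive charge and is joined to O9, which bears a formal negative charge. In the other molecule, C7 is a plain methylene end, while C1 carries a methyl group and a methylsulfonyl group. The bonds C5-C7 and O9-C1 form, so a ring of five atoms closes, running through C5, S2, O9, C1 and C7. C5-S2 drops to a single bond, and so does C7-C1.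

The step drawn here, read from left to right, is a 1,3-dipolar cycloaddition of a sulfine (a thiocarbonyl oxide) to an alkene.

From the structures alone, one would expect the sulfonyl group to pull electron density out of the alkene. That should ease the approach of C5 to C7. The forecaster argued that building a fully substituted centre at C1 should cost something. The forecaster judged the sulfine a fairly stabilized dipole, and it expected that to temper its eagerness. For the overall energy, the forecaster reasoned that two sigma bonds replace two pi bonds, one of them a weak carbon-sulfur pi bond. It expected the relatively weak sulfur-oxygen single bond and the quaternary centre to trim that gain.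

Now we can attach energies to all this. The level is ωB97M-V/def2-TZVP//B3LYP-D3(BJ)/def2-SVP in the gas phase and the energies are given in electronic energy, unless something else is named; a barrier is counted from the separated molecules.

The ladder of energies opens with a barrier in electronic energy above the separated molecules at ωB97M-V/def2-TZVP//B3LYP-D3(BJ)/def2-SVP in the gas phase that comes to 14.7 kcal/mol. On the height of this saddle point, the blind forecast of 17.0 kcal/mol for the barrier in electronic energy above the separated molecules at ωB97M-V/def2-TZVP//B3LYP-D3(BJ)/def2-SVP in the gas phase was 2.3 kcal/mol too high.

The next rung holds a barrier in electronic energy with zero-point energy above the separated molecules at ωB97M-V/def2-TZVP//B3LYP-D3(BJ)/def2-SVP in the gas phase that comes to 16.2 kcal/mol. Going from electronic energy to electronic energy with zero-point energy at B3LYP-D3(BJ)/def2-SVP in the gas phase raises the barrier, counted from the separated molecules, by 1.5 kcal/mol.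

Enthalpy comes next, with a barrier in enthalpy above the separated molecules at ωB97M-V/def2-TZVP//B3LYP-D3(BJ)/def2-SVP in the gas phase that comes to 15.6 kcal/mol. Going from electronic energy to enthalpy at B3LYP-D3(BJ)/def2-SVP in the gas phase moves the barrier, counted from the separated molecules, by 0.9 kcal/mol, which counts as about the same.

Free energy is the following rung, where the calculation finds a barrier in free energy (harmonic, 1 atm) above the separated molecules at ωB97M-V/def2-TZVP//B3LYP-D3(BJ)/def2-SVP in the gas phase that comes to 29.9 kcal/mol. Going from electronic energy to free energy (harmonic, 1 atm) at B3LYP-D3(BJ)/def2-SVP in the gas phase raises the barrier, counted from the separated molecules, by 15.2 kcal/mol.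

The low modes can be handled another way, and that treatment yields a barrier in free energy (low modes after Grimme, 1 atm) above the separated molecules at ωB97M-V/def2-TZVP//B3LYP-D3(BJ)/def2-SVP in the gas phase that comes to 30.5 kcal/mol.

One choice remains. The standard state of a free energy for dissolved species is the reference concentration at which every molecule is counted, a fixed molarity in place of a fixed gas pressure.

On that molar footing the harmonic treatment gives a barrier in free energy (harmonic, 1 M) above the separated molecules at ωB97M-V/def2-TZVP//B3LYP-D3(BJ)/def2-SVP in the gas phase that comes to 28.0 kcal/mol. The Grimme treatment of the low modes gives a barrier in free energy (low modes after Grimme, 1 M) above the separated molecules at ωB97M-V/def2-TZVP//B3LYP-D3(BJ)/def2-SVP in the gas phase that comes to 28.6 kcal/mol.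

Where does the step lead? The path yields a reaction energy of -30.0 kcal/mol in electronic energy between the minima at the two ends of the path at ωB97M-V/def2-TZVP//B3LYP-D3(BJ)/def2-SVP in the gas phase. It also yields a reaction energy of -37.2 kcal/mol in electronic energy between the minima at the two ends of the path at B3LYP-D3(BJ)/def2-SVP in the gas phase. The step shows a reaction energy of -38.7 kcal/mol in electronic energy between the separate, relaxed molecules of the two sides at ωB97M-V/def2-TZVP//B3LYP-D3(BJ)/def2-SVP in the gas phase. The blind forecast of -27.0 kcal/mol for the reaction energy in electronic energy between the separate, relaxed molecules of the two sides at ωB97M-V/def2-TZVP//B3LYP-D3(BJ)/def2-SVP in the gas phase was 11.7 kcal/mol too high.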